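`C1CCC([C@:9]2([N+:3](=[O:5])[O-:4])CCC[CH2:1]2)C1`

Start with the substrate as drawn. It is two five-membered carbon rings joined by one single bond, with a nitro group on one of the joined carbons. That carbon is C9. It carries N3 of the nitro group, the other ring and its two neighbours in its own ring, and it has no hydrogen of its own. Its ring neighbour C1 is a methylene carbon, and one of the two hydrogens there is named H1. The nitro group is drawn with a positive N3, a doubly bonded O5 and a negatively charged, singly bonded O4. The second ring has no labelled bond in the change and simply stays on C9.

The reaction as drawn is `C1CCC([C@:9]2([N+:3](=[O:5])[O-:4])CCC[CH2:1]2)C1>>[O:5]=[N:3][OH:4].C1CCC([C:9]2=[CH:1]CCC2)C1`. As drawn, from left to right, this step is a five-centre loss of nitrous acid from a nitroalkane. Reading the two sides against each other, H1-C1 breaks, C9-N3 breaks and H1-O4 forms. C1-C9 rises to a double bond. That leaves the ring alkene `C1=C(C2CCCC2)CCC1` on one side and `O=NO` on the other.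

What stays open is what this costs. How high is the saddle point? From which starting point is that height counted? And how far does the number move when the same structures are priced by other methods?

On the price of this step, what follows is electronic energy at ωB97M-V/def2-TZVP on geometries from B3LYP-D3(BJ)/def2-SVP in the gas phase, with each barrier counted from the reactant at its lowest located minimum, wherever nothing else is named. The step costs a 42.2 kcal/mol barrier in electronic energy above the reactant at its lowest located minimum at ωB97M-V/def2-TZVP//B3LYP-D3(BJ)/def2-SVP in the gas phase.

That is one number for this saddle point, and a synthetic chemist quoting "the barrier" has to say which one is meant. The path has a starting point of its own, and from there the climb is a 42.2 kcal/mol barrier in electronic energy above the minimum at the reactant end of the path at ωB97M-V/def2-TZVP//B3LYP-D3(BJ)/def2-SVP in the gas phase.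

Now the methods, with the structures left untouched. Side by side, the barrier in electronic energy above the reactant at its lowest located minimum in the gas phase, always with the saddle point and the minima on both sides as optimised at B3LYP-D3(BJ)/def2-SVP, comes to 39.5 kcal/mol at B3LYP-D3(BJ)/def2-SVP, 40.7 kcal/mol at B3LYP-D3(BJ)/6-31G(d), 47.5 kcal/mol at M06-2X/6-31G(d), 42.2 kcal/mol at ωB97X-D/6-311+G(d,p) and 42.2 kcal/mol at ωB97M-V/def2-TZVP.

Each of the other methods can be held against the one that produced the geometries. In electronic energy in the gas phase, the change from B3LYP-D3(BJ)/def2-SVP to B3LYP-D3(BJ)/6-31G(d)//B3LYP-D3(BJ)/def2-SVP raises the barrier, counted from the reactant at its lowest located minimum, by 1.2 kcal/mol. Next, in electronic energy in the gas phase, the change from B3LYP-D3(BJ)/def2-SVP to M06-2X/6-31G(d)//B3LYP-D3(BJ)/def2-SVP raises the barrier, counted from the reactant at its lowest located minimum, by 8.0 kcal/mol. Then, in electronic energy in the gas phase, the change from B3LYP-D3(BJ)/def2-SVP to ωB97X-D/6-311+G(d,p)//B3LYP-D3(BJ)/def2-SVP raises the barrier, counted from the reactant at its lowest located minimum, by 2.7 kcal/mol.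

That leaves the far end of the step, the alkene and the nitrous acid. The step has a reaction energy of 13.5 kcal/mol in electronic energy between the minima at the two ends of the path at ωB97M-V/def2-TZVP//B3LYP-D3(BJ)/def2-SVP in the gas phase. The path has a reaction energy of 16.1 kcal/mol in electronic energy between the minima at the two ends of the path at B3LYP-D3(BJ)/def2-SVP in the gas phase.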